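Which way round does the azide add across the ring double bond, and how high is the barrier each way?

Both paths start from the same two molecules, `N#CC[N:3]=[N+:7]=[N-:4]` and `CO[C:6]1=[CH:2]CCC1=O`. In the azide, the cyanomethyl group sits on N3, N7 is the central nitrogen and N4 is the terminal one. In the ring molecule, the double bond joins C6, which carries the methoxy group and stands beside the carbonyl carbon, to C2, which carries a hydrogen. Each end of the azide has to meet one end of that double bond, and there are two ways of pairing them.

Path 1 is `N#CC[N:3]=[N+:7]=[N-:4].CO[C:6]1=[CH:2]CCC1=O>>CO[C@:6]12C(=O)CC[C@H:2]1[N:4]=[N:7][N:3]2CC#N`: N3 bonds to C6 and N4 bonds to C2. Path 2 is `N#CC[N:3]=[N+:7]=[N-:4].CO[C:6]1=[CH:2]CCC1=O>>CO[C@@:6]12C(=O)CC[C@@H:2]1[N:3](CC#N)[N:7]=[N:4]2`: N3 bonds to C2 and N4 bonds to C6. On path 1 the nitrogen with the cyanomethyl group ends up on the carbon with the methoxy group; on path 2 it ends up on the carbon with the hydrogen. Either way two bonds form, and a new ring of five atoms, N3, N7, N4, C2 and C6, shares C2-C6 with the carbon ring of five atoms. On both paths C2-C6 drops to a single bond, and N3-N7 drops to a single bond.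

The same atoms are involved, then, and only the pairing differs. That leaves three things open. How far has each new bond come at the transition state? How high is each barrier? What separates the two transition states?

Take path 1, where the reacting atoms form a ring of five atoms at the saddle point, as they do on path 2. The optimised structure has lengths of 2.25 Å for N3-C6 and 2.02 Å for N4-C2 at the transition state of path 1. For the progress of each bond, by bond order is meant the Wiberg bond order in the IAO basis, at B3LYP-D3(BJ)/def2-SVP. N3-C6 stands at 24% of its change in bond order at the transition state of path 1, and N4-C2 stands at 45% of its change in bond order.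

Now path 2, with its opposite pairing. Its saddle point has lengths of 2.04 Å for N3-C2 and 2.32 Å for N4-C6 at the transition state of path 2. N3-C2 stands at 40% of its change in bond order, and N4-C6 stands at 27% of its change in bond order.

Next come the heights. Unless something else is named, barriers are counted from the separated molecules and given in electronic energy, in the gas phase, at ωB97M-V/def2-TZVP//B3LYP-D3(BJ)/def2-SVP. With the two paths side by side, going from path 1 to path 2 raises the barrier in electronic energy above the separated molecules at ωB97M-V/def2-TZVP//B3LYP-D3(BJ)/def2-SVP in the gas phase by 3.2 kcal/mol, from 17.5 kcal/mol to 20.7 kcal/mol. On these barriers, path 1 is favoured over path 2, of the paths computed.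

Back to the saddle points, one question at a time. Where along the reaction coordinate do they stand? In the calculation, the transition state is early in both paths. Which new bond has come further on path 1? Here N4-C2 is further along than N3-C6 at the transition state of path 1, and in distance N4-C2 at the transition state of path 1, 2.02 Å, is shorter than N3-C6, 2.25 Å. And the two distances on path 2? There N3-C2 at the transition state of path 2, 2.04 Å, is shorter than N4-C6, 2.32 Å.

What about the two products, each with its own fused ring? For these, the reaction energy in electronic energy between the separate, relaxed molecules of the two sides at ωB97M-V/def2-TZVP//B3LYP-D3(BJ)/def2-SVP in the gas phase on path 1, -29.2 kcal/mol, is lower than that on path 2, -26.4 kcal/mol.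

The pair of barriers remains to be seen from the method used for the geometries. The barrier in electronic energy above the separated molecules at B3LYP-D3(BJ)/def2-SVP in the gas phase on path 1, 10.2 kcal/mol, is lower than that on path 2, 12.3 kcal/mol.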